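Each reacting atom and the group on it can be read off the drawn reaction, `[CH2:5]=[NH+:4][CH2-:6].COC[C:1]#[CH:7]>>COC[C:1]1=[CH:7][CH2:5][NH:4][CH2:6]1`. As drawn, from left to right, this step is a 1,3-dipolar cycloaddition of an azomethine ylide to an alkyne. In the ylide `[CH2:5]=[NH+:4][CH2-:6]`, N4 carries a hydrogen and the positive formal charge and stands between two methylene ends: C5, joined to N4 by a double bond, and C6, which carries the negative formal charge. In the alkyne `[CH:7]#[C:1]COC`, C1 bears a methoxymethyl group and C7, the terminal carbon, bears a hydrogen. The product `COC[C:1]1=[CH:7][CH2:5][NH:4][CH2:6]1` is an uncharged five-membered ring of C1, C7, C5, N4 and C6, with the methoxymethyl group on C1. Two bonds form, C5-C7 and C6-C1, and none breaks. C5-N4 drops to a single bond, and the triple bond C7-C1 is a double bond in the ring. Each reaction energy is taken between the separate, relaxed molecules of the two sides; all energies are electronic energies in the gas phase; only the level of the energy changes: the geometries are those of B3LYP-D3(BJ)/def2-SVP. This step's reaction energy is -79.2 kcal/mol at B3LYP/def2-SVP and -85.0 kcal/mol at B3LYP-D3(BJ)/def2-SVP; that is a shift of -5.8 kcal/mol. For this class (482 counted steps), the same change of level shifts the reaction energy by -7.4 kcal/mol in the median, by -9.2 kcal/mol to -6.0 kcal/mol in eight of ten; this step, one of those counted, lies over that span. For a further step of this class, the estimate of the reaction energy at B3LYP-D3(BJ)/def2-SVP is the value at B3LYP/def2-SVP less 7.4 kcal/mol; the margin is 1.8 kcal/mol, as far as that span reaches from the median; what the margin covers is the shift's spread among the counted steps, not the error of either level. Worked on this step, -79.2 kcal/mol less 7.4 kcal/mol makes -86.6 kcal/mol; at B3LYP-D3(BJ)/def2-SVP the calculation gives -85.0 kcal/mol, a gap of 1.6 kcal/mol, inside the margin; since the margin is the span's longer side, a step beyond the end nearer the median can still lie inside it.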